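Begin with the groups in the drawing: `CS[C:5](=[S:9])[O:1][CH2:3]/[CH:6]=[CH:8]/c1ccco1>>CS[C:5]([S:9][C@H:8](c1ccco1)[CH:6]=[CH2:3])=[O:1]`. C5 carries a methylthio group, a double bond to S9 and a single bond to O1. O1 sits on the methylene carbon C3, C3 is joined to C6, and C6 is double-bonded to C8, which bears the furan ring. What must change? S9-C8 forms and O1-C3 breaks. C5-O1 rises to a double bond, and S9-C5 drops to a single bond. C3-C6 rises to a double bond, and C6-C8 drops to a single bond. So the furan ring ends up on a carbon that holds S9 and a vinyl group.

As drawn, from left to right, this step is a [3,3] rearrangement of an O-allylic thiono compound to the S-allylic thiolo compound, drawn as one step.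

Where was the saddle point found? It and the minima on both sides were optimised at B3LYP-D3(BJ)/def2-SVP in the gas phase. At the saddle point the reacting atoms form a ring of six atoms, in a chair shape. Every other level you meet today is a single point on those same structures. So two questions stand open. How high is the barrier at each level, and how far does it differ from the number at the geometry's own level? And what of the reaction energy?

Now to the energies: what follows is electronic energy at B3LYP-D3(BJ)/def2-SVP in the gas phase, with each barrier counted from the reactant at its lowest located minimum, wherever nothing else is named. For this step the calculation gives a barrier of 22.5 kcal/mol at B3LYP-D3(BJ)/def2-SVP in the gas phase, in electronic energy, above the reactant at its lowest located minimum. Beside it stands a reaction energy of -6.3 kcal/mol at B3LYP-D3(BJ)/def2-SVP in the gas phase, in electronic energy, between the reactant and the product, each at its lowest located minimum.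

Start with the level that leaves out the dispersion term. There you have a barrier of 27.4 kcal/mol at B3LYP/def2-SVP//B3LYP-D3(BJ)/def2-SVP in the gas phase, in electronic energy, above the reactant at its lowest located minimum. Its partner is a reaction energy of -3.7 kcal/mol at B3LYP/def2-SVP//B3LYP-D3(BJ)/def2-SVP in the gas phase, in electronic energy, between the reactant and the product, each at its lowest located minimum. What does the dispersion term do to this barrier? At B3LYP-D3(BJ)/def2-SVP, in electronic energy, the D3(BJ) dispersion term lowers the barrier, counted from the reactant at its lowest located minimum, by 4.9 kcal/mol.

Now change only the basis set. The step then carries a barrier of 20.8 kcal/mol at B3LYP-D3(BJ)/def2-TZVP//B3LYP-D3(BJ)/def2-SVP in the gas phase, in electronic energy, above the reactant at its lowest located minimum. With it comes a reaction energy of -8.0 kcal/mol at B3LYP-D3(BJ)/def2-TZVP//B3LYP-D3(BJ)/def2-SVP in the gas phase, in electronic energy, between the reactant and the product, each at its lowest located minimum. How far apart are the two barriers? From B3LYP-D3(BJ)/def2-SVP to B3LYP-D3(BJ)/def2-TZVP//B3LYP-D3(BJ)/def2-SVP the barrier, counted from the reactant at its lowest located minimum, falls by 1.7 kcal/mol; both barriers are in electronic energy in the gas phase.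

Next, take another functional, on the basis set we began with. You now read a barrier of 31.0 kcal/mol at ωB97X-D/def2-SVP//B3LYP-D3(BJ)/def2-SVP in the gas phase, in electronic energy, above the reactant at its lowest located minimum. The step's energy balance is a reaction energy of -6.6 kcal/mol at ωB97X-D/def2-SVP//B3LYP-D3(BJ)/def2-SVP in the gas phase, in electronic energy, between the reactant and the product, each at its lowest located minimum. And the shift? From B3LYP-D3(BJ)/def2-SVP to ωB97X-D/def2-SVP//B3LYP-D3(BJ)/def2-SVP the barrier, counted from the reactant at its lowest located minimum, rises by 8.5 kcal/mol; both barriers are in electronic energy in the gas phase.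

One level remains, with a functional and a basis set of its own. Here the calculation has a barrier of 29.1 kcal/mol at M06-2X/6-311+G(d,p)//B3LYP-D3(BJ)/def2-SVP in the gas phase, in electronic energy, above the reactant at its lowest located minimum. Alongside stands a reaction energy of -7.2 kcal/mol at M06-2X/6-311+G(d,p)//B3LYP-D3(BJ)/def2-SVP in the gas phase, in electronic energy, between the reactant and the product, each at its lowest located minimum. What is the shift this time? From B3LYP-D3(BJ)/def2-SVP to M06-2X/6-311+G(d,p)//B3LYP-D3(BJ)/def2-SVP the barrier, counted from the reactant at its lowest located minimum, rises by 6.6 kcal/mol; both barriers are in electronic energy in the gas phase.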